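`[C@H]1([C@@H]2CCN([C@H:6]([C@@H](NC(=O)Nc3ccc(cc3)C(F)(F)F)c3c4cc(ccc4ncc3)OC)C2)C1)C=C.c1c2C(=O)[N:3]([O:2])C(=O)c2ccc1`

Look at what surrounds the hydrogen H6 in `[C@H]1([C@@H]2CCN([C@H:6]([C@@H](NC(=O)Nc3ccc(cc3)C(F)(F)F)c3c4cc(ccc4ncc3)OC)C2)C1)C=C.c1c2C(=O)[N:3]([O:2])C(=O)c2ccc1>>n1ccc(c2cc(OC)ccc12)[C@H](NC(Nc1ccc(C(F)(F)F)cc1)=O)[C:6]1N2CC[C@H](C1)[C@H](C2)C=C.c12ccccc1C(=O)[N:3]([OH:2])C2=O`. On the left, H6 sits on C6, a ring carbon bonded to the bridgehead nitrogen of the bicyclic amine. C6 also carries a ring methylene and a side-chain carbon, and that side-chain carbon bears a urea nitrogen and a methoxyquinoline ring. The urea ends in a trifluoromethylphenyl group. In the phthalimide oxyl, the radical oxygen O2 stands on N3, and N3 lies between two carbonyl groups.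

In kind, the step is a hydrogen atom transfer to the phthalimide N-oxyl radical.

The bond H6-O2 forms and C6-H6 breaks. In the products, C6 is a carbon radical beside the bridgehead nitrogen, and O2 carries the former H6 as a hydroxyl group. How far has H6 moved off C6 at the saddle, and how close has it come to O2? And what becomes of N3-O2, a bond drawn single on both sides?

The substrate carries C6-H6 at 1.10 Å at the reactant end. The moving hydrogen has lengths of 1.26 Å for H6-O2 and 1.32 Å for C6-H6 at the saddle point. The oxyl partner has N3-O2 at 1.25 Å at the path's reactant end, N3-O2 at 1.33 Å in the transition state and N3-O2 at 1.36 Å at the path's end. The hydroxyl group on N3 has H6-O2 of length 1.02 Å at the path's end.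

How high is the step, and where do the products lie? Energies come next, and here is the setting: gas-phase free energy (298 K and 1 atm, Grimme's treatment of low modes), with barriers counted from the partners' complex. Geometries and energies were produced by a neural network potential named OrbMol v2. The potential stands in for ωB97M-V with def2-TZVPD. Electronic energies were corrected by a small network trained on similar steps at the potential's target DFT level. This step has a 23.2 kcal/mol barrier. It comes with a reaction energy of 5.2 kcal/mol, between the minima at either end, the products lying together as one complex. The barrier is counted from one arrangement and conformer of the partners, and a lower one may exist. A hydrogen bond that is not drawn joins H6 to a nitrogen (one bond from C6) at the saddle point and at the end. Not drawn is a hydrogen bond at the transition state and at the end, from a hydrogen on nitrogen that stays on its atom to a carbonyl oxygen (two bonds from N3). The thermal terms were taken from the uncorrected potential.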